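`Cl/[CH:1]=[CH:4]/[CH:9]=[CH2:3].FC(F)[CH:5]=[O:2]`

We begin with the ring of six reacting atoms at the saddle point, C1, C4, C9, C3, C5 and O2, and with the reaction that closes it: `Cl/[CH:1]=[CH:4]/[CH:9]=[CH2:3].FC(F)[CH:5]=[O:2]>>FC(F)[C@@H:5]1[CH2:3][CH:9]=[CH:4][C@H:1](Cl)[O:2]1`.

As drawn, from left to right, this step is a hetero-Diels-Alder reaction of a diene with a heterodienophile.

Let us read the two partners from the board. Chlorine stands on C1, and C3 is the methylene end of `[CH2:3]=[CH:9]/[CH:4]=[CH:1]/Cl`. The other partner, `[O:2]=[CH:5]C(F)F`, carries the difluoromethyl group on C5, and O2 is its carbonyl oxygen. Across the arrow, C3-C5 forms and C1-O2 forms. C5-O2 drops to a single bond, C3-C9 drops to a single bond, C4-C1 drops to a single bond, and C9-C4 rises to a double bond. The calculation locates an endo saddle point, with the difluoromethyl group as the reference group.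

The saddle point and the minima on both sides are optimised at B3LYP-D3(BJ)/def2-SVP, and every other level is a single point on those geometries. How high is the barrier at each level? What reaction energy goes with each?

Here the level is B3LYP-D3(BJ)/def2-SVP in the gas phase, energies are told in electronic energy and a barrier is measured from the separated molecules, save where something else is named.

Our opening entry on the board is a barrier that comes to 11.8 kcal/mol above the separated molecules, in electronic energy at B3LYP-D3(BJ)/def2-SVP in the gas phase. Beneath it we write a barrier that comes to 18.8 kcal/mol above the separated molecules, in electronic energy at B3LYP/6-31G(d)//B3LYP-D3(BJ)/def2-SVP in the gas phase. The next line carries a barrier that comes to 11.7 kcal/mol above the separated molecules, in electronic energy at B3LYP-D3(BJ)/6-31G(d)//B3LYP-D3(BJ)/def2-SVP in the gas phase. We turn to another functional and note a barrier that comes to 9.6 kcal/mol above the separated molecules, in electronic energy at PBE0-D3(BJ)/def2-SVP//B3LYP-D3(BJ)/def2-SVP in the gas phase. Another basis set brings a barrier that comes to 13.3 kcal/mol above the separated molecules, in electronic energy at PBE0-D3(BJ)/def2-TZVP//B3LYP-D3(BJ)/def2-SVP in the gas phase. The row closes with a barrier that comes to 17.9 kcal/mol above the separated molecules, in electronic energy at ωB97M-V/def2-TZVP//B3LYP-D3(BJ)/def2-SVP in the gas phase.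

Now the two ends of the step, in the same order. The calculation has a reaction energy of -36.7 kcal/mol between the separate, relaxed molecules of the two sides, in electronic energy at B3LYP-D3(BJ)/def2-SVP in the gas phase. Beneath it stands a reaction energy of -29.1 kcal/mol between the separate, relaxed molecules of the two sides, in electronic energy at B3LYP/6-31G(d)//B3LYP-D3(BJ)/def2-SVP in the gas phase. The next line carries a reaction energy of -36.5 kcal/mol between the separate, relaxed molecules of the two sides, in electronic energy at B3LYP-D3(BJ)/6-31G(d)//B3LYP-D3(BJ)/def2-SVP in the gas phase. We then note a reaction energy of -44.6 kcal/mol between the separate, relaxed molecules of the two sides, in electronic energy at PBE0-D3(BJ)/def2-SVP//B3LYP-D3(BJ)/def2-SVP in the gas phase. Another basis set brings a reaction energy of -37.0 kcal/mol between the separate, relaxed molecules of the two sides, in electronic energy at PBE0-D3(BJ)/def2-TZVP//B3LYP-D3(BJ)/def2-SVP in the gas phase. The row closes with a reaction energy of -35.2 kcal/mol between the separate, relaxed molecules of the two sides, in electronic energy at ωB97M-V/def2-TZVP//B3LYP-D3(BJ)/def2-SVP in the gas phase.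

Let us go back to the barriers and set each one against the value at the level of the geometry. How far apart do the entries stand? We start at the top of the row, where from B3LYP-D3(BJ)/def2-SVP to B3LYP/6-31G(d)//B3LYP-D3(BJ)/def2-SVP the barrier, counted from the separated molecules, rises by 7.0 kcal/mol; both barriers are in electronic energy in the gas phase. One line along, from B3LYP-D3(BJ)/def2-SVP to B3LYP-D3(BJ)/6-31G(d)//B3LYP-D3(BJ)/def2-SVP the barrier, counted from the separated molecules, moves by 0.1 kcal/mol: the two values count as about the same; both barriers are in electronic energy in the gas phase. On the following line, from B3LYP-D3(BJ)/def2-SVP to PBE0-D3(BJ)/def2-SVP//B3LYP-D3(BJ)/def2-SVP the barrier, counted from the separated molecules, falls by 2.2 kcal/mol; both barriers are in electronic energy in the gas phase. With the next entry, from B3LYP-D3(BJ)/def2-SVP to PBE0-D3(BJ)/def2-TZVP//B3LYP-D3(BJ)/def2-SVP the barrier, counted from the separated molecules, rises by 1.5 kcal/mol; both barriers are in electronic energy in the gas phase. To end the row, from B3LYP-D3(BJ)/def2-SVP to ωB97M-V/def2-TZVP//B3LYP-D3(BJ)/def2-SVP the barrier, counted from the separated molecules, rises by 6.1 kcal/mol; both barriers are in electronic energy in the gas phase.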